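Notes for later: start with what sits on the reacting atoms. In `[O-:3][N+:2]#[C:1]Cl` the carbon C1 carries a chlorine atom and is triply bonded to N2, and N2 carries O3. In `C[C:5](=[O:8])C(F)(F)F` the carbonyl carbon C5 carries a methyl group and a trifluoromethyl group, and O8 is double-bonded to it. The whole step with its labels: `Cl[C:1]#[N+:2][O-:3].C[C:5](C(F)(F)F)=[O:8]>>C[C@@:5]1(C(F)(F)F)[O:3][N:2]=[C:1](Cl)[O:8]1`. As drawn, from left to right, this step is a 1,3-dipolar cycloaddition of a nitrile oxide to a carbonyl group.

On formal charges: the nitrile oxide is drawn with a positive charge on N2 and a negative charge on O3, and the ketone is drawn neutral. The nitrile oxide brings the three-atom chain C1, N2, O3, whose two ends are C1 and O3. The carbonyl group brings the two atoms C5 and O8. Two new sigma bonds link these pieces, and the drawing fixes the pairing: C1-O8 forms, joining the chlorine-bearing carbon to the carbonyl oxygen, and O3-C5 forms, joining the negatively charged oxygen to the carbonyl carbon. The carbonyl bond O8-C5 drops to a single bond. C1-N2 is a triple bond in the reactant and a double bond in the drawn product. O3-N2 is drawn single on both sides. No bond is drawn as breaking, and no atom leaves.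

What is new in `C[C@@:5]1(C(F)(F)F)[O:3][N:2]=[C:1](Cl)[O:8]1` is a neutral five-membered ring with two oxygen atoms and one nitrogen atom in it. C1 now bears the chlorine atom, O8 and a double bond to N2. C5 now bears the methyl group, the trifluoromethyl group, O3 and O8: four different substituents, which make it a stereocentre as drawn.

Both barriers count from the separated molecules, at B3LYP-D3(BJ)/def2-SVP in the gas phase, with geometries and harmonic frequencies of that level; in this class two molecules meet at the saddle point. Vibrations keep half a quantum each even at absolute zero: the zero-point energy; its change on the way to the saddle point goes into the barrier. 4.4 kcal/mol in electronic energy, 5.4 kcal/mol with zero-point energy: a correction of +1.0 kcal/mol. Over 47 counted reactions of the class: a median of +1.0 kcal/mol, +0.7 kcal/mol to +1.7 kcal/mol for four in five. For a further reaction of the class: its electronic barrier plus 1.0 kcal/mol, margin 0.7 kcal/mol: enough in at least four of five counted reactions. Here: 5.4 kcal/mol by the sum, 5.4 kcal/mol by the calculation: 0.0 kcal/mol apart, inside the margin.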